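How high is the barrier when this furan carbon moves onto rhodium? We turn to the step on the board. `[Rh+2:5]<-1<-2<-3<-4([O:1]C(C(C)(C)C)=[O:6])(<-[n:2]5c(-c6oc(C)c[cH:4]6)[n+]([O-])c6c(n(c(nc-6n5CC)=O)C)=O)<-[c]5([c]4(C)[c-]3([c]1(C)[c]52C)C)C>>[Rh+2:5]<-1<-2<-3<-4<-5(<-[O:1]=C([OH:6])C(C)(C)C)([c:4]6cc(C)oc6-c6[n:2]5n(CC)c5nc(=O)n(C)c(c-5[n+]6[O-])=O)<-[c]5(C)[c-]1([c]4(C)[c]3([c]52C)C)C` behind both energies and geometries stands a neural network potential named OrbMol v2. As drawn, Rh5-C4 and H4-O6 form, and C4-H4 breaks. As drawn, the step is a metalation of an aromatic carbon by rhodium, with the proton passed to a bound carboxylate. Arrows mark ligand atoms that lend electrons to the metal, and arrows from neighbouring carbons stand together for one side-on hold. We start with what sits on the metal. The ligands on Rh5 at the start include pentamethylcyclopentadienyl and pivalate. O1 and O6 are the two oxygens of that carboxylate, with O1 on the metal. Rh5 also holds N2, which sits in a six-membered ring between a nitrogen carrying an ethyl group and the carbon carrying the methylfuran; C4 is the furan carbon next to that junction, and H4 sits on it. The drawing leaves it out, but at the start C4 is in contact with Rh5. The whole carries one positive charge, and the counterion was left out. The start is the form with one carboxylate arm free, and the cost of getting there from the chelate is not counted. This is a single step of the cycle, from a complex taken as formed.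

Given the drawing, the kind of step and a note on the starting form, and no number, the forecaster read a concerted proton transfer assisted by the carboxylate, with the cationic metal held by N2 and O1, C4 already touching it, and the free oxygen O6 swinging over to collect H4. It reasoned that the side-on contact at the start had already paid much of the cost of freeing the carboxylate arm and bringing the carbon-hydrogen bond to the metal. It judged that the electron-rich pentamethylcyclopentadienyl ring stabilised the metal, that the positive charge kept the metal electrophilic, that the furan carbon was fairly nucleophilic with its hydrogen acidified by the electron-poor fused heterocycle, and that pivalate was a fairly strong base. Against this it set the poor nitrogen donor and the wide bite of a five-membered chelate joining a furan to a six-membered ring, which added some strain, and it settled on a modest barrier. It reasoned that the product gained a strong metal-aryl bond and kept the neutral acid on the metal through O1, perhaps with a weak contact at O6, and that this offset the lost carboxylate bond, leaving the step near thermoneutral and slightly downhill. It placed the saddle point fairly late in metal-carbon bonding, with the hydrogen roughly midway in transfer.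

Now we put the calculation beside that reasoning. OrbMol v2 aims to copy ωB97M-V/def2-TZVPD, and a small network trained at this level on similar steps corrected the electronic energies. The electronic energies include no zero-point energy, and a hydrogen moves in this step. Numbers mean gas-phase electronic energy, measured from the first minimum. We find a saddle point 12.5 kcal/mol above the start. The path was traced from a single initial conformer. The guess for the barrier, 11.0 kcal/mol, was 1.5 kcal/mol too low. Counted from the start, the final form is 2.6 kcal/mol lower, and we count a barrier that comes to 15.1 kcal/mol for the way back. The guess for end minus start, -3.0 kcal/mol, turned out 0.4 kcal/mol too low.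

Next we follow the atoms through the step. In the reactant form Rh5-C4 is 2.58 Å, at the transition state 2.23 Å, in the product form 2.03 Å. The forecast of 2.17 Å for Rh5-C4 at the transition state lay 0.06 Å too short. In the reactant form C4-H4 is 1.08 Å, at the transition state 1.34 Å. On C4-H4 in the transition state the forecaster named 1.32 Å, which is 0.02 Å too short. H4-O6 is 1.29 Å in the transition state and 0.98 Å in the product form. The angle C4-H4-O6 is 172° at the saddle. We finish with the other contacts on the metal. At the saddle point Rh5-O1 is 2.10 Å; it is 2.05 Å in the reactant form and 2.16 Å in the product form. In the reactant form Rh5-N2 is 2.23 Å, at the saddle point 2.22 Å, in the product form 2.21 Å. At the saddle point the angle O1-Rh5-C4 comes to 97°.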